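We put the molecule on the board, `COC(=O)c1cc2n[n:3][n:9](-[c:7]3[c:4]([F:1])ccc[cH:8]3)[c:6]2[n:5]c1`, and we start at its far end, with the methyl ester. The methoxy group leads to the carbonyl carbon, and that carbon sits on a pyridine ring. We walk around this ring past its ring hydrogens and reach N5, whose neighbour is C6. The pyridine ring is fused through C6 to a triazole ring, and in that triazole ring N3 and N9 are bonded to each other. N9 carries the last substituent of the drawing, a fluorophenyl ring attached through C7. Coordinates and energies were produced by a neural network potential, OrbMol v2. Our attention goes to the single bond N9-C7, the moving part, while the ester stays a spectator at the far end of the board. What happens here is the passage of two linked aromatic rings through a common plane. We now list the atoms that flank this bond. Around N9-C7, N3 is bare, C6 belongs to a fused ring, C8 bears a hydrogen and C4 bears a fluorine. We picture the rings swinging through the common plane. In the flat form C6 lines up with C8, and N3 with C4.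

The drawing leaves several things open. How far do the rings stand out of line at each minimum? Does the angle at the junction open as the rings pass each other? Does the bond N9-C7 stretch on the way? How tight do the contacts become? How high does the barrier lie, and does either end of the path sit lower? We take the shape first. The twist of one ring against the other reads 0° in the transition structure, against about 55° in the first minimum and about 55° in the second minimum. The torsion angle C6-N9-C7-C4 measures 180° at the saddle point. The angle C6-N9-C7 goes from 129° in the first minimum to 130° at the saddle and to 129° in the second minimum. N9-C7 is 1.42 Å at all three points. We look next at the atoms that meet during the passage. At the transition state, where C6 meets C8, N5···H8 is down to 2.21 Å. Where N3 passes C4, N3···F1 closes to 2.61 Å at the saddle point. The potential was trained to match ωB97M-V in def2-TZVPD. With the shape on the board, we write the energies beside it. Energies are gas-phase electronic energy, measured from the starting form. The passage carries a 3.1 kcal/mol barrier. The path started from one starting conformer. End minus start is 0.0 kcal/mol, too little to call one the lower. Only this passage was computed, not the one that brings C6 past C4.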